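We start at the butyl chain of `c1([c:1]([C:6](=[O:5])[N:3]2[CH2:2]Cc3c([CH2:4]2)c(nc(N)n3)NCCCC)scn1)C`, compound P, step through the secondary amine onto the pyrimidine ring, which also carries a free amino group, and cross the fused ring to N3, which sits between the methylene carbons C4 and C2. C4 hangs directly on the pyrimidine ring, while C2 leads to a further methylene group. From N3 we reach the carbonyl carbon C6, with O5 on it and C1 of a thiazole ring beyond, and a methyl group sits on the ring carbon next to C1.

Now we draw `Clc1ccc(cc1)/C=C1/C(=O)/C(=C/c2ccc(cc2)Cl)[CH2:8][N:9]([CH2:7]1)[C:11](=[O:12])[c:10]1ccc(OC)cc1`, compound Q. From the methoxy group we walk across the benzene ring to C10, then to C11 with O12, then to N9, a ring nitrogen between the methylene carbons C7 and C8. Each of these carbons leads to an alkene carbon that carries a chlorophenyl arm, and those alkene carbons flank the ring ketone.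

In each the step is a rotation around the carbon-nitrogen bond in a tertiary amide. In both drawings a ring nitrogen with a pair of methylene neighbours meets a carbonyl carbon that bears an aromatic ring. At the axis, the aryl partner in P is a thiazole with a methyl group beside C1, and in Q it is a benzene ring with hydrogens on both carbons beside C10. The neighbours of the nitrogen also part ways: C4 and C2 lead to different groups in P, and C7 and C8 lead to matching ones in Q. The molecules differ in more than the groups beside the axis. Far from the carbonyl, P carries its aminopyrimidine and butyl chain, and Q carries its ketone and chlorophenyl arms. The neural network potential OrbMol v2 produced both geometries and energies.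

We take P first and follow the carbonyl oxygen. C4 and C2 of compound P trade places: C4 is on the side of O5 in the first minimum, C2 in the second minimum. In the first minimum C6-N3 of compound P is 1.37 Å, at the saddle point 1.44 Å, in the second minimum 1.36 Å. A turn about C6-C1 of compound P comes with the motion. The scale is gas-phase electronic energy, from the starting form. The summit gives a barrier of 9.8 kcal/mol for compound P. Each barrier comes from one starting conformer only. The end minus the start of compound P is 0.0 kcal/mol, too little to call one the lower. OrbMol v2 was built to copy ωB97M-V with def2-TZVPD.

We move across the board to Q and track the ring carbons around the axis. The side of O12 of compound Q is held by C7 in the first minimum and by C8 in the second minimum. C11-N9 of compound Q is 1.38 Å in the first minimum, 1.44 Å in the transition structure and 1.38 Å in the second minimum. The torsion O12-C11-N9-C7 of compound Q moves from about -10° through 60° in the transition state to about 150°. The sum of the three bond angles at N9 of compound Q is 347° in the first minimum, about 335° at the saddle and 352° in the second minimum. At the transition state both groups on N9 of compound Q lean toward O12, one on each face of the carbonyl plane. C10-C11 of compound Q turns as well on the way. On the energy scale we mark a saddle point 16.2 kcal/mol above the start for compound Q and 14.1 kcal/mol for the reverse step of compound Q. The step of compound Q ends 2.1 kcal/mol above its start. One transition state was computed in each molecule, and others may exist. We now set the summits of P and Q side by side on the board. From compound P to compound Q the barrier goes up by 6.4 kcal/mol.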